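How high is the barrier for this step? Here is the drawing: `Cc1cccc(C(=O)n2cc(C)n(-c3cc[c:1]([Br:4])cc3)c2=S)c1.[Cu:3]<-1([N:2]2CCCC2=O)<-[n]2c(cccc2)-c2cccc[n]21>>[Cu:3]<-1([c:1]2ccc(cc2)-n2c(cn(C(c3cccc(C)c3)=O)c2=S)C)([N:2]2CCCC2=O)(<-[n]2ccccc2-c2[n]1cccc2)[Br:4]`. The change drawn is an oxidative addition of an aryl halide to a neutral copper complex. The aryl partner is a bromide: C1 carries Br4, and para to C1 the ring holds a nitrogen of an imidazole ring with a thione. The other nitrogen of that ring carries a meta-methylbenzoyl group, and a methyl group sits on the ring carbon next to the nitrogen that holds the aryl ring. In the starting complex Cu3 bears bipyridine and a deprotonated pyrrolidinone. A neural network potential named OrbMol v2 provided the energies and coordinates. At the start the two molecules make up a single complex, and the aryl halide is not yet bound to Cu3 at the start, and its approach is part of the climb. As drawn, Cu3-C1 and Cu3-Br4 form while C1-Br4 breaks. In the end structure Cu3 carries C1, Br4, N2 and both bipyridine nitrogens, and the aryl ring keeps its imidazole thione group. The complex was taken as a singlet throughout.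

The forecaster had the drawing, the kind of step, the method and a note on the starting form, but no number. The forecaster read the metal as a neutral copper centre rich in electrons, with the neutral bipyridine nitrogens beside the strongly donating amidate nitrogen N2, which raised the filled metal orbitals and made the step possible at all by pushing density from Cu3 into the antibonding orbital of C1-Br4. It reasoned that tightly held copper d electrons still resisted being drawn away from the metal, and it judged the barrier substantial. The acylated thione ring seemed mildly electron-withdrawing, a little help from a remote position, and bromide counted as a moderately good partner, its bond weaker than a chloride's and stronger than an iodide's. The forecaster reasoned that the gas phase offered no stabilisation for charge moving toward bromide and that dispersion from the stacked aryl halide probably favoured the start, and it judged that these nudged the barrier up slightly. The crowded product, even with strong bonds to aryl and amidate, still looked less stable than the reactant, and the forecaster placed it uphill by a modest amount. The saddle was pictured as fairly late, with Cu3-C1 nearly formed and C1-Br4 stretched well beyond its normal length.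

Now the calculation, geometry first, as C1 moves from Br4 onto Cu3. C1-Br4 is 1.90 Å in the first minimum, 2.31 Å at the saddle point and 2.87 Å in the second minimum. Cu3-C1 is 2.00 Å at the saddle point and 1.90 Å in the second minimum, and Cu3-Br4 is 2.33 Å in the transition structure and 2.30 Å in the second minimum. Cu3-N2 is 1.98 Å at the transition state and 1.91 Å in the second minimum. At the transition state the angle C1-Cu3-Br4 is 64°, in the second minimum 86°, and the angle N2-Cu3-C1 goes from 99° in the transition structure to 88° in the second minimum. Then the energies. OrbMol v2 imitates ωB97M-V/def2-TZVPD, and a small network trained at this level on similar steps corrected the electronic energies. The electronic energies hold no zero-point energy. Values are gas-phase electronic energy, measured from the starting minimum. The answer to the opening question: the step has a barrier of 29.7 kcal/mol. A single arrangement and conformer of the partners was followed, and a lower one may exist. The step ends 26.8 kcal/mol above its start. One barrier of the step, forward or back, lies near the method's error. The remaining steps of the cycle were not calculated.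

Time to score the forecast. The guess for the barrier, 28.0 kcal/mol, proved 1.7 kcal/mol too low. On the end minus the start the forecaster named 9.0 kcal/mol, which is 17.8 kcal/mol too low. The guess of 2.00 Å for Cu3-C1 at the saddle point met the computed value, and the forecast of 2.25 Å for C1-Br4 at the transition state turned out 0.06 Å too short. One nitrogen of the chelating ligand is held only loosely by copper once this step has ended.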